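In `CCC[C:6]1=[CH:1][C@@H:5](C)[O:3][C:8](=O)[CH2:4]1>>CCC[C:6](/[CH:1]=[CH:5]\C)=[CH2:4].O=[C:8]=[O:3]`, a propyl chain stands on C6 and a methyl group on C5, and these two are the only carbon substituents on the ring. As drawn, from left to right, this step is a retro-hetero-Diels-Alder loss of carbon dioxide from a 3,6-dihydro-2-pyranone to a diene. The reactant `CCC[C:6]1=[CH:1][C@@H:5](C)[O:3][C:8](=O)[CH2:4]1` is a six-membered cyclic ester with five carbons and one oxygen in its ring. Going round that ring, C6 is joined by the ring's one double bond to C1, which bears a single hydrogen. C1 is joined to C5, a stereocentre that carries hydrogen, the methyl group and the ring oxygen O3. O3 is bonded to the carbonyl carbon C8, and C8 is bonded to C4, a methylene group that is bonded in turn to C6. The propyl chain thus stands on a carbon of the ring double bond and next to the methylene group, while the methyl group stands on the carbon that bears the ring oxygen. Two bonds break, C4-C8 and C5-O3, and the ring is opened at both of them. The drawing shows no bond forming between atoms previously unbonded. The three links along the carbon chain from C4 to C5 change order: C4-C6 rises to a double bond, C6-C1 drops to a single bond, and C1-C5 rises to a double bond. C8 departs with O3, and O3-C8 rises to a double bond, which gives carbon dioxide, `O=C=O`. The other product, `[CH2:4]=[C:6](/[CH:1]=[CH:5]\C)CCC`, is an open-chain diene: C4 is now a terminal methylene group, C6 keeps the propyl chain, and C5 bears the methyl group and one hydrogen, with the C1-C5 double bond drawn cis and the stereocentre at C5 gone. Counted from the reactant at its lowest located minimum: electronic energies, gas phase, geometries from B3LYP-D3(BJ)/def2-SVP throughout. This step's barrier is 40.9 kcal/mol at B3LYP-D3(BJ)/def2-SVP and 38.1 kcal/mol at B3LYP-D3(BJ)/def2-TZVP: it moves by -2.8 kcal/mol. That move has a median of -2.9 kcal/mol in its class (476 steps computed alike) and runs from -3.5 kcal/mol to -2.3 kcal/mol in eight of ten: this step lies inside that span. For a next step of this class computed alike: add the class's median to the barrier at B3LYP-D3(BJ)/def2-SVP and allow for 0.6 kcal/mol: so near the sum came to the barrier at B3LYP-D3(BJ)/def2-TZVP in eight of ten or more of these steps. Tried on this step: 38.0 kcal/mol expected, 38.1 kcal/mol found at B3LYP-D3(BJ)/def2-TZVP: off by 0.1 kcal/mol, inside the allowance. With the geometries unchanged, a better level, ωB97M-V/def2-TZVP, gives this step a barrier of 47.0 kcal/mol.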